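`CCC[C:10]#[N+:1][CH-:9][C:8]1=[C:7]([CH3:3])CCC1>>CCC/[CH:10]=[N:1]/[CH:9]=[C:8]1/CCC[C:7]1=[CH2:3]`

`N#CC[C:10]#[N+:1][CH-:9][C:8]1=[C:7]([CH3:3])CCC1>>N#CC/[CH:10]=[N:1]/[CH:9]=[C:8]1/CCC[C:7]1=[CH2:3]`

Each of the two reactions drawn here, read from left to right, is a [1,6] shift of hydrogen from a methyl group, cis to the dipole on the far carbon of the vinyl group, to the nitrile carbon of a C-vinyl nitrile ylide, giving a 2-azatriene.

The propyl member and the cyanomethyl member share one core. It is a five-membered carbon ring with one double bond. That double bond joins C7 and C8. C7 carries the methyl carbon C3, and C8 carries the chain C9, N1, C10. In the reactant N1 bears a formal plus charge and C9, which holds one hydrogen, a formal minus charge. In both members the H3-C10 bond forms and the H3-C3 bond breaks. C3-C7 rises to a double bond, C8-C9 rises to a double bond, and C7-C8 drops to a single bond. The one group that changes stands directly on C10, an atom that gains a bond: in the propyl member it is a straight chain of three carbons, in the cyanomethyl member a methylene carrying a cyano group. That cyano group stays as drawn on both sides of the reaction. Each product is neutral, with no formal charges, and its C10 carries the former H3, the group and a double bond to N1.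

The numbers compared are barriers at B3LYP-D3(BJ)/def2-SVP in the gas phase; both members' barriers are counted from the reactant at its lowest located minimum; both kinds of energy rest on the geometries computed at B3LYP-D3(BJ)/def2-SVP, and the harmonic frequencies are computed there too; two barriers that lie 1.0 kcal/mol or less apart count as too close to call; the free energies are for 298.15 K, each molecule taken as an ideal gas at 1 atm.

The propyl member's barrier stands at 14.1 kcal/mol and the cyanomethyl member's at 17.0 kcal/mol in electronic energy: the two lie 2.9 kcal/mol apart, and the propyl member has the lower barrier.

In free energy, the propyl member has a barrier of 14.0 kcal/mol and the cyanomethyl member one of 15.9 kcal/mol: the propyl member has the lower barrier, by 1.9 kcal/mol.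

With the change of the kind of energy the propyl member's barrier moves by -0.1 kcal/mol and the cyanomethyl member's by -1.1 kcal/mol; the gap between the two, counted as the cyanomethyl member's barrier less the propyl member's, changes from +2.9 kcal/mol to +1.9 kcal/mol, by 1.0 kcal/mol.

Across 162 counted pairs of 148 reactions in this class, a barrier's move has a median size of 0.7 kcal/mol, a gap's move one of 0.4 kcal/mol, and eight of ten gaps move by no more than 0.8 kcal/mol; the order that is called in electronic energy, in 55 pairs, stands in free energy in 45, is turned round in none and is too close to call in 10; the class's count takes in this pair too.

As for a further pair of this class, the gap in free energy is estimated as the gap in electronic energy, plus or minus 0.8 kcal/mol in eight cases of ten; a barrier by itself moves by 0.7 kcal/mol in the median, more than a gap (0.4 kcal/mol) but less than twice as far; how true the harmonic treatment is lies outside these numbers.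

For this pair the gap's move is 1.0 kcal/mol: beyond the 0.8 kcal/mol that covers eight cases of ten; the pair's order holds: the propyl member has the lower barrier in electronic energy and in free energy.

How often such an estimate holds was counted on some computed cases of the class; for further cases it may hold less often.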